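The ylide `C/[N+:6]([CH2-:9])=[CH:4]\C#N` carries a cyano group on C4, a methyl group on N6 and nothing but hydrogens on the methylene end C9. In the alkyne `CCO[C:3]#[CH:7]` the ethoxy group sits on C3, and C7 bears a hydrogen. In the product `CCO[C:3]1=[CH:7][CH2:9][N:6](C)[C@H:4]1C#N` the bonds C4-C3 and C9-C7 are new bonds, C4-N6 drops to a single bond, and C3-C7 drops to a double bond. The drawn product is a five-membered ring.

From these structures the forecaster reasoned that the cyano group would spread the negative charge away from C9 and tame the dipole. It reasoned that the ethoxy group would make C7 the carbon that seeks an electrophilic site. Since C7 here meets C9, the forecaster expected an imperfect electronic pairing that would not pull the barrier down. For the reaction energy it expected a large release, because an energetic dipole and a triple bond would be traded for two sigma bonds in an unstrained ring.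

A convention is needed now: what follows is electronic energy at ωB97M-V/def2-TZVP on geometries from B3LYP-D3(BJ)/def2-SVP in the gas phase wherever nothing else is named, with each barrier counted from the separated molecules. For the saddle point the calculation gives a barrier in electronic energy above the separated molecules at ωB97M-V/def2-TZVP//B3LYP-D3(BJ)/def2-SVP in the gas phase that comes to 2.0 kcal/mol. On the height of the climb, the blind forecast of 12.0 kcal/mol for the barrier in electronic energy above the separated molecules at ωB97M-V/def2-TZVP//B3LYP-D3(BJ)/def2-SVP in the gas phase was 10.0 kcal/mol too high. The ring closure comes with a -87.4 kcal/mol reaction energy in electronic energy between the separate, relaxed molecules of the two sides at ωB97M-V/def2-TZVP//B3LYP-D3(BJ)/def2-SVP in the gas phase. The blind forecast of -55.0 kcal/mol for the reaction energy in electronic energy between the separate, relaxed molecules of the two sides at ωB97M-V/def2-TZVP//B3LYP-D3(BJ)/def2-SVP in the gas phase was 32.4 kcal/mol too high.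

The same saddle point can be quoted in other kinds of energy. With vibrations included, going from electronic energy to electronic energy with zero-point energy at B3LYP-D3(BJ)/def2-SVP in the gas phase moves the barrier, counted from the separated molecules, by 1.0 kcal/mol, which counts as about the same. Next, going from electronic energy to enthalpy at B3LYP-D3(BJ)/def2-SVP in the gas phase moves the barrier, counted from the separated molecules, by 0.6 kcal/mol, which counts as about the same. The free energy is another matter: going from electronic energy to free energy (harmonic, 1 atm) at B3LYP-D3(BJ)/def2-SVP in the gas phase raises the barrier, counted from the separated molecules, by 12.9 kcal/mol. With the low modes treated differently, going from electronic energy to free energy (low modes after Grimme, 1 atm) at B3LYP-D3(BJ)/def2-SVP in the gas phase raises the barrier, counted from the separated molecules, by 13.8 kcal/mol. The standard state of a free energy for a dissolved species is a fixed concentration of one mole per litre in place of a fixed gas pressure. On that state one finds a barrier in free energy (low modes after Grimme, 1 M) above the separated molecules at ωB97M-V/def2-TZVP//B3LYP-D3(BJ)/def2-SVP in the gas phase that comes to 13.9 kcal/mol.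

Turning to the level of theory, keeping the structures of the saddle point and of the minima on both sides as B3LYP-D3(BJ)/def2-SVP gave them, the barrier in electronic energy above the separated molecules in the gas phase is 0.3 kcal/mol at B3LYP-D3(BJ)/def2-SVP, 6.1 kcal/mol at B3LYP/6-31G(d), 0.5 kcal/mol at M06-2X/6-31G(d), 3.0 kcal/mol at M06-2X/def2-TZVP and 2.0 kcal/mol at ωB97M-V/def2-TZVP. A continuum solvent comes last: going from the gas phase to the SMD (solvation model based on density) continuum model of toluene at B3LYP-D3(BJ)/def2-SVP, in electronic energy, raises the barrier, counted from the separated molecules, by 1.4 kcal/mol. For the second medium, going from the gas phase to the SMD (solvation model based on density) continuum model of acetonitrile at B3LYP-D3(BJ)/def2-SVP, in electronic energy, raises the barrier, counted from the separated molecules, by 2.6 kcal/mol.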